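On the left of the arrow stand an alcohol and an imine, and the groups around the reacting atoms can be read straight off the drawing: `COC[CH2:6][OH:5].Clc1cccc([N:1]=[CH2:3])c1>>COC[CH:6]=[O:5].Clc1cccc([NH:1][CH3:3])c1`. C6 carries the hydroxyl oxygen O5, the hydrogen H6 and a methylene that leads on to a methoxy group. O5 carries H5. The imine end is a bare methylene, C3, doubly bonded to N1, and N1 sits on an aryl ring with a chlorine meta to it.

The step drawn here, read from left to right, is an uncatalysed transfer of two hydrogens from an alcohol to an imine.

Two bonds form, H6-C3 and H5-N1, and two break, H6-C6 and O5-H5. In the drawing, C6-O5 rises to a double bond and C3-N1 drops to a single bond, which leaves an aldehyde and a secondary amine.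

The forecaster reasoned that the two hydrogens would behave differently. H5 would move between two electronegative atoms, and that transfer should be cheap. H6 would have to go from carbon to carbon, and that move should demand the most reorganisation. The forecaster expected O5-H5 to change ahead of H6-C3. As O5 lost H5 it should become more alkoxide-like and push H6 out more readily, while N1 taking up H5 should make C3 a better acceptor. The forecaster concluded that both events would share one pass over one transition state, so the path should run in one stage. It judged the step close to neutral, so the transition state should lie near the middle. The forecaster assumed that the carbon-to-carbon move would set the barrier, and it expected no help there from metal or acid.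

Now the path, from the reactant end. The bond orders are of Wiberg's kind, in the IAO basis. The setting, unless another is named: electronic energy, B3LYP-D3(BJ)/def2-SVP, the gas phase, with a barrier measured from the complex of the two partners.

Keep an eye on H6 and H5: once 1% of the stretch of the path in which the bonds change lies behind, the electronic energy at B3LYP-D3(BJ)/def2-SVP in the gas phase has come to 10.3 kcal/mol above the complex of the two partners; H6-C3 measures 1.92 Å (bond order 0.05), H5-N1 measures 1.67 Å (0.14), H6-C6 measures 1.11 Å (0.89), O5-H5 measures 0.99 Å (0.74).

Where does the transition state lie? The transition state is reached at 43% of the stretch of the path in which the bonds change. The blind forecast that the transition state would be central holds: at the transition state the four forming and breaking bonds stand, on average, at 47% of their change in bond order; under 40% counts as early and over 60% as late, so it is central; the per cent of the stretch measures something else, the place on the way.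

How high is the climb to that point? One answer is a 33.3 kcal/mol barrier in electronic energy above the complex of the two partners at ωB97M-V/def2-TZVP//B3LYP-D3(BJ)/def2-SVP in the gas phase. The path's own answer is a 26.7 kcal/mol barrier in electronic energy above the complex of the two partners at B3LYP-D3(BJ)/def2-SVP in the gas phase. The blind forecast of 32.0 kcal/mol for the barrier in electronic energy above the complex of the two partners at B3LYP-D3(BJ)/def2-SVP in the gas phase proved 5.3 kcal/mol too high.

Do the four bonds change together or one after the other? The blind forecast that O5-H5 would change before H6-C3 along the path has the numbers leaning in its favour: they put O5-H5 ahead, though not by enough on every measure for a firm call. O5-H5 reaches half of its change at 41% of the stretch of the path in which the bonds change, and H5-N1 reaches half of its change at 41% of that stretch. H6-C3 reaches half of its change at 49% of that stretch, and H6-C6 reaches half of its change at 48% of that stretch. The blind forecast that the path would run in one stage holds: the path has a single stage.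

Past the saddle, look at H6 and H5 again: once 73% of the stretch of the path in which the bonds change lies behind, the electronic energy at B3LYP-D3(BJ)/def2-SVP in the gas phase has come to 7.0 kcal/mol above the complex of the two partners; H6-C3 measures 1.12 Å (bond order 0.84), H5-N1 measures 1.02 Å (0.81), H6-C6 measures 1.76 Å (0.09), O5-H5 measures 1.65 Å (0.09). The path goes on beyond the point at 73% of that stretch: the energy there is still 20.3 kcal/mol above the minimum at the product end of the path. The step as a whole comes out at a -13.3 kcal/mol reaction energy in electronic energy between the minima at the two ends of the path at B3LYP-D3(BJ)/def2-SVP in the gas phase. At this level, the step runs further downhill than the forecaster's guess of close to neutral.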